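At the reactant end of the path, before any bond has started to change, two separate molecules face each other, and the change as drawn runs `C=CC[N+:9](=[CH2:4])[O-:5].CC(=O)N[CH:3]=[CH2:8]>>C=CC[N:9]1[CH2:4][CH2:8][C@H:3](NC(C)=O)[O:5]1`.

As drawn, from left to right, this step is a 1,3-dipolar cycloaddition of a nitrone to an alkene.

What does the nitrone bring to the reaction? Its reacting part is a chain of three atoms: C4, N9 and O5. C4 is a methylene end, doubly bonded to N9. N9 carries a formal positive charge. O5 is singly bonded to N9, carries a formal negative charge and bears no other group. The remaining substituent on N9 is an allyl group, attached through its methylene carbon.

What does the alkene bring? Its reacting part is the double bond between C3 and C8. C8 is a methylene end with two hydrogens and no other group. C3 bears one hydrogen and the nitrogen of an acetamido group. That nitrogen carries a hydrogen and an acetyl group, so the carbonyl stands one atom away from C3.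

Which atoms join? C4-C8 forms and links the two methylene ends. O5-C3 forms and links the nitrone oxygen to the alkene carbon that bears the acetamido group. Two bonds form, and no bond breaks as drawn.

What becomes of the two double bonds? C4-N9 drops to a single bond. C8-C3 drops to a single bond. N9-O5 is drawn as a single bond on both sides of the arrow. The formal charges on N9 and O5 are gone in the drawn product.

What does the product look like? A ring of five atoms runs N9, C4, C8, C3, O5 and back to N9. C4 and C8 are now ring methylene groups. N9 still bears the allyl group, whose double bond is drawn unchanged on both sides of the arrow. C3 bears the acetamido group and one hydrogen, and it is drawn with a defined configuration.

What shape lies between the two ends? At the saddle point the reacting atoms form a ring of five atoms, and the arrangement is endo.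

A bond's progress is the share made of its change in Wiberg bond order from end to end of the path; the energies, electronic, in the gas phase, at B3LYP-D3(BJ)/def2-SVP, count from the complex of the two partners. 16.0 kcal/mol up to the saddle point, -19.8 kcal/mol from end to end of the path. At the saddle point C4-C8 measures 2.09 Å (bond order 0.45) and O5-C3 measures 2.25 Å (bond order 0.28).

There the two forming bonds have come 38% of their way on the mean; in its class, 415 steps computed alike, the median is 39% and eight of ten lie between 30% and 42%: this step lies inside that span. Cut in two at their median reaction energy, -20.9 kcal/mol, these steps part so: the more downhill half has its saddle points at a median of 37%, the other half at 41%: in this class the bonds have come less far at the saddle points of the more downhill steps; this step is of the less downhill half. Three classes computed alike, in the order of their median reaction energies, each with that median and with the median of how far the bonds have come at its saddle points: 45 steps of the kind an addition of a singlet carbene to an alkyne (a cyclopropene forms): -66.8 kcal/mol, 26%; this step's own class, 415 steps: -20.9 kcal/mol, 39%; 152 steps of the kind a [1,5]-sigmatropic shift of a silyl group around a cyclopentadiene ring: +1.4 kcal/mol, 51%. On a next step of this step's class allow for 9 points to either side of the class's median: eight of ten or more of its steps lie within that; less far the more downhill that next step is.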